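`[CoH:3]<-1(<-[P:5](C)(C)C)(<-[C-:4]#[O+])(<-[C-]#[O+])<-[CH2:2]=[CH:6]1CSC1SC(=O)/C(N=1)=C/c1ccccc1Br`

First, what sits directly on the cobalt: the hydride H3 and the alkene C2-C6, held side-on by both of its carbons. Here is the whole step, and it pays to read it slowly: `[CoH:3]<-1(<-[P:5](C)(C)C)(<-[C-:4]#[O+])(<-[C-]#[O+])<-[CH2:2]=[CH:6]1CSC1SC(=O)/C(N=1)=C/c1ccccc1Br>>[Co:3]([C@@H:6]([CH3:2])CSC1SC(=O)/C(=C/c2ccccc2Br)N=1)(<-[C-]#[O+])(<-[C-:4]#[O+])<-[P:5](C)(C)C`. In the starting complex Co3 bears trimethylphosphine and two carbon monoxide ligands. Labels to keep straight: C4 is the carbon of one carbonyl, P5 is the phosphorus, C2 is the terminal methylene carbon of the alkene and C6 is its inner carbon. C6 also carries a thioether arm, which ends in a five-membered ring holding sulfur and nitrogen, with a thioester in the ring and a bromobenzylidene group on it. In kind, the step is an insertion of an alkene into a cobalt-hydrogen bond that gives the branched alkyl. On the end side of the drawing, C6 is singly bonded to Co3 and carries a new methyl group, made from C2 and the former H3, along with the thioether arm. C2-H3 forms while Co3-H3 and Co3-C2 turn into an agostic contact. Both geometries and energies were obtained with OrbMol v2, which is a neural network potential; OrbMol v2 approximates ωB97M-V/def2-TZVPD, and a small network trained at that level on similar steps corrected energies and geometries alike.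

The drawing leaves my main questions open. How does the alkene lie relative to the hydride before anything moves, and does it stay that way on the climb? At the start the alkene lies across the line from Co3 to H3, and at the transition state it is still partly turned. Where does the phosphine sit relative to the moving hydrogen, and does it shift during the step? At the start P5 stands beside H3 on Co3, and at the end it still stands beside H3. Does the new methyl group let go of the metal once it has formed? At the end H3 and C2 are held by Co3 in an agostic contact, which the drawing leaves out. Which spin state are we on? All three points were treated with paired spins, as a singlet.

How far has H3 travelled at the saddle point? C2-H3 is 1.60 Å at the transition state and 1.15 Å after the step. At the transition state Co3-H3 stands at 1.49 Å; it is 1.47 Å before the step and 1.78 Å after the step. Does the metal let go of C2 at the same pace? Co3-C2 is 2.02 Å before the step, 2.06 Å in the transition structure and 2.23 Å after the step. And what do the alkene carbons and C6 on the metal do meanwhile? C6-C2 goes from 1.41 Å through 1.43 Å at the saddle point to 1.51 Å. Co3-C6 is 2.01 Å in the transition structure and 1.95 Å after the step. What about the ligands that stay on? Co3-P5 is 2.18 Å before the step, 2.21 Å in the transition state and 2.23 Å after the step. Co3-C4 comes to 1.78 Å in the transition structure, against 1.81 Å before the step and 1.76 Å after the step.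

Now the energies. Gas-phase electronic energy is meant, measured from the starting form. Getting from the alkene hydride to the saddle point takes a barrier that comes to 13.6 kcal/mol. The path began from one initial conformer. The second minimum sits 2.5 kcal/mol above the first. The alkyl form faces a return barrier of 11.1 kcal/mol. Last notes to self. Forms with the ligands rearranged were not computed. No other reactive group of the molecule was examined. Electronic energies hold no zero-point energy, while a hydrogen moves in this step.

The drawing fixed which carbon ends on cobalt, and the calculation did not choose it.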